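`CC[C:9](C)=[N+:4]=[N-:6].OC[C:3]#[CH:8]`

An ethyl and a methyl group sit on the diazo carbon C9, and a hydroxymethyl group sits on the alkyne carbon C3, in `CC[C:9](C)=[N+:4]=[N-:6].OC[C:3]#[CH:8]>>CC[C@@:9]1(C)[N:4]=[N:6][CH:8]=[C:3]1CO`. C9 bears no hydrogen and is joined by a double bond to N4, which carries a formal positive charge and is in turn joined to N6, which carries a formal negative charge. The other partner is an alcohol with a terminal triple bond: C3 is the internal alkyne carbon, next to the methylene group that bears the hydroxyl group, and C8 is the terminal carbon with a single hydrogen. The hydroxyl oxygen stays outside the bond changes and appears unchanged in the product. The diazo unit offers three atoms in a row with C9 and N6 at its ends, and the triple bond offers two atoms, C3 and C8. Linking end to end closes a ring, and the drawn product shows which end meets which: C9 is bonded to C3, the carbon with the hydroxymethyl group, and N6 is bonded to C8, the carbon with the hydrogen. Two new bonds therefore form, C9-C3 and N6-C8. The ring of the product has five members, in the sequence C9, N4, N6, C8, C3, with one double bond between the two nitrogens and one between the two ring carbons C3 and C8. C9 now has four different neighbours, namely the methyl carbon, the ethyl carbon, N4 and C3, so it is a stereocentre, and the product is drawn as one enantiomer. The product carries no formal charges. At the saddle point the reacting atoms form a ring of five atoms. Energies are electronic, at B3LYP-D3(BJ)/def2-SVP; the barrier is counted from the complex of the two partners; each number in a solvent rests on single points at the gas-phase geometries and is set against the gas phase; 0.5 kcal/mol or less counts as about the same. The calculation assigns this step a barrier of 13.1 kcal/mol in the gas phase. Acetonitrile raises the barrier by 0.4 kcal/mol in the conductor-like model and raises it by 0.4 kcal/mol in SMD: both count as about the same as in the gas phase. Toluene raises the barrier by 0.2 kcal/mol in the conductor-like model and raises it by 0.3 kcal/mol in SMD: both count as about the same as in the gas phase. Acetonitrile and toluene leave the barrier about where the other does, 0.2 kcal/mol apart, both in the conductor-like model. Charges are IAO charges. The labelled atoms are the diazo carbon C9, the two diazo nitrogens N4 and N6, and the alkyne carbons C3 and C8; at these atoms C9-C3 and N6-C8 form, C9-N4 drops to a single bond, and C3-C8 drops to a double bond. At the transition state the labelled atoms bear 0.14 e less charge, signs aside, than at the reactant end of the path. In every 100 steps computed alike whose labelled atoms bear over 0.10 e less charge, signs aside, at the transition state, acetonitrile in the conductor-like model lowers the barrier in 31, raises it in 33 and leaves it about the same in 36: this step belongs to the 36 with about the same barrier; in SMD acetonitrile leaves this step's barrier about the same.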